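A chemist handed this step gets the structures, the bonds that change, the level and the medium, and that was all the forecaster had. What it lacked was any number from the calculation: no barrier, no bond length, no bond order.

The drawing is `CS[C:7]([O:1][C@@H:5](CC1OCCO1)[CH2:9]C)=[S:8]>>C/[CH:9]=[CH:5]/CC1OCCO1.CS[C:7](=[O:1])[SH:8]`. The step drawn here, read from left to right, is a Chugaev elimination.

Start with the left side. In the ester, C7 carries the methylthio group, a double bond to S8 and a single bond to O1. O1 is bonded to C5, which also bears one hydrogen, C9 and a methylene group leading to the side chain. That side chain ends in a dioxolane ring of five atoms, and the ring comes through to the alkene unchanged. C9 bears H9, a second hydrogen and a methyl group. Now read across the arrow. H9-S8 forms, H9-C9 breaks and C5-O1 breaks. C9-C5 rises to a double bond, O1-C7 rises to a double bond, and C7-S8 drops to a single bond. Two molecules leave, the alkene `C/[CH:9]=[CH:5]/CC1OCCO1` and `CS[C:7](=[O:1])[SH:8]`. S8, C7, O1, C5, C9 and H9 make up a ring of six atoms at the transition state.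

From these structures the forecaster reasoned that the soft sulfur S8 was a good acceptor for H9. The forecaster thought that turning the thiocarbonyl at C7 into a carbonyl beside the methylthio group would make the step easier. The forecaster expected alkyl groups on both carbons of the new double bond to lower the barrier slightly. From all this the forecaster guessed a single figure for the barrier. At the transition state C5-O1 should be stretched but still unbroken. H9-C9 should be extended too, with H9 on its way across to S8. The forecaster guessed a length for each of these two bonds. The forecaster inferred from this incomplete cleavage that the transition state would be central between reactant and product.

Now to the calculated structure. The saddle point has a single imaginary frequency of 365i cm-1, and the path runs in one stage. The motion along that mode is shared out between the bonds. H9-S8 makes up 47% of the stretching of the three forming and breaking bonds in the imaginary mode, C5-O1 makes up 31% of the stretching of the three forming and breaking bonds in the imaginary mode, and H9-C9 makes up 21% of the stretching of the three forming and breaking bonds in the imaginary mode.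

Take the bonds one at a time, beginning on the hydrogen side. The structure opens with an H9-C9 distance of 1.10 Å at the reactant end of the path and goes on to an H9-C9 distance of 1.21 Å at the transition state. The forecast of 1.38 Å for H9-C9 is 0.17 Å longer than the calculated value.

The other bond that breaks joins the ring carbon C5 to the oxygen. Here the path runs from a C5-O1 distance of 1.46 Å at the reactant end of the path to a C5-O1 distance of 2.13 Å at the transition state. The forecast of 1.95 Å for C5-O1 is 0.18 Å shorter than the calculated value.

Across the ring, the sulfur end shows an H9-S8 distance of 1.86 Å, and the path ends on an H9-S8 distance of 1.35 Å at the product end of the path. For the shape of the ring, the optimised structure has an angle H9-C9-C5-O1 of -13° at the transition state.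

Lengths of three different bonds are one view of this structure, and the next thing to read is bond order. The bond orders are of Wiberg's kind, in the IAO basis and the charges are IAO charges, at B3LYP-D3(BJ)/def2-SVP. The bond order of H9-C9 at the transition state, 0.62, is larger than that of C5-O1, 0.27. The sulfur end has a bond order of 0.28 for H9-S8 at the transition state. The carbons of the coming alkene show a bond order of 1.30 for C9-C5. Around C7 the structure has a bond order of 1.52 for O1-C7 and a bond order of 1.30 for C7-S8.

Two atoms deserve a look from both ends. O1 opens with a charge of -0.31 e on O1 at the reactant end of the path and has a charge of -0.44 e on O1 at the transition state. C5 opens with a charge of 0.10 e on C5 at the reactant end of the path and has a charge of 0.10 e on C5 at the transition state.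

How far has each of the three bonds travelled? H9-S8 has covered 28% of the way to its product bond order, H9-C9 has covered 34% of the way to its product bond order, and C5-O1 has covered 69% of the way to its product bond order. At the transition state, C5-O1 is further along than H9-C9, and C5-O1 is further along than H9-S8 at the transition state. Along the whole route, along the path H9-C9 lags behind C5-O1, and along the path C5-O1 changes before H9-S8. Over the three bonds the structure has a synchronicity of 0.71 at the transition state. The three forming and breaking bonds have made 44% of their change in bond order on average at the transition state. The blind forecast that the transition state would be central holds: the saddle point is central.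

What remains is the price of the step, the figure a chemist asks about when planning a reaction. Unless the sentence names something else, read every energy as electronic energy at ωB97M-V/def2-TZVP on geometries from B3LYP-D3(BJ)/def2-SVP in the gas phase and every barrier as measured from the minimum at the reactant end of the path. For the overall change from the ester to the two products, the calculation has a reaction energy of 6.1 kcal/mol at ωB97M-V/def2-TZVP//B3LYP-D3(BJ)/def2-SVP in the gas phase, in electronic energy, between the minima at the two ends of the path. Reaching the transition state takes a barrier of 38.3 kcal/mol at ωB97M-V/def2-TZVP//B3LYP-D3(BJ)/def2-SVP in the gas phase, in electronic energy, above the minimum at the reactant end of the path. The blind forecast of 32.0 kcal/mol for the barrier in electronic energy above the minimum at the reactant end of the path at ωB97M-V/def2-TZVP//B3LYP-D3(BJ)/def2-SVP in the gas phase lies 6.3 kcal/mol under the calculated value.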